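`CO[CH2:1][C:8]1([N+:4](=[O:9])[O-:2])CCCCCC1`

A nitro group and a methoxymethyl group share one carbon, C8, in the step `CO[CH2:1][C:8]1([N+:4](=[O:9])[O-:2])CCCCCC1>>CO[CH:1]=[C:8]1CCCCCC1.[N:4](=[O:9])[OH:2]`. As drawn, from left to right, this step is a five-centre loss of nitrous acid from a nitroalkane. The reactant, `CO[CH2:1][C:8]1([N+:4](=[O:9])[O-:2])CCCCCC1`, is a single molecule, a tertiary nitroalkane built on a seven-membered carbocycle. C8 is the ring carbon that bears both groups, and it carries no hydrogen. C1 is the methylene carbon of the methoxymethyl group: it bears the methoxy group and two hydrogens, one of them named H1. The nitrogen attached to C8 is N4, drawn with a formal positive charge. Of its two oxygens, O9 is drawn with a double bond to N4, and O2 with a single bond to N4 and a formal negative charge. The five centres of the step are H1, C1, C8, N4 and O2. The product side holds two molecules. One is `CO[CH:1]=[C:8]1CCCCCC1`, an enol ether. The other is nitrous acid, `[N:4](=[O:9])[OH:2]`, in which the former H1 sits on O2. The two formal charges of the reactant are gone on the product side, where N4 and O2 are neutral. Two bonds break: H1-C1 and C8-N4. One bond forms: H1-O2. C1-C8, a single bond in the reactant, rises to a double bond in the enol ether. The class is one in which one molecule becomes two; both reaction energies are taken between the separate, relaxed molecules of the two sides, the reactant side's energy being taken off the product side's; geometries, harmonic frequencies and energies are all computed at B3LYP-D3(BJ)/def2-SVP in the gas phase; 298.15 K, every species an ideal gas at 1 atm. This step's reaction energy: 23.2 kcal/mol in electronic energy, 6.0 kcal/mol in free energy; the correction is -17.2 kcal/mol. One molecule ends as two, so vibration has turned into free motion: the entropy term alone comes to -13.9 kcal/mol; beside the entropy term stands -3.3 kcal/mol of zero-point energy and thermal enthalpy. Whatever the class, over 8,144 computed steps in which one molecule becomes two, the largest with 24 non-hydrogen atoms, the corrections centre on a median of -15.1 kcal/mol, with four in five between -17.1 kcal/mol and -13.3 kcal/mol; so a step of no known class is estimated by its electronic reaction energy less 15.1 kcal/mol, with 2.0 kcal/mol as the margin. The margin is too narrow for some kinds of splitting, though, which take off about 18 kcal/mol. The 66 steps counted for this class have their median correction at -16.3 kcal/mol, and four in five of the corrections lie between -17.2 kcal/mol and -15.7 kcal/mol; this step lies at the lower end of that range. The reaction energy in free energy of a further step of this class is estimated by its electronic reaction energy less 16.3 kcal/mol, the margin being 0.9 kcal/mol (how far that range reaches from its median); the margins told here describe the correction's spread, not the reaction energy's accuracy. Worked on this step, the rule by the count of molecules gives 8.1 kcal/mol; computed: 6.0 kcal/mol; 2.1 kcal/mol apart, outside the count's margin of 2.0 kcal/mol. The class's rule, worked likewise: 23.2 kcal/mol less 16.3 kcal/mol gives 6.9 kcal/mol, 0.9 kcal/mol from the computed 6.0 kcal/mol, inside the class's margin of 0.9 kcal/mol; on this step the class's rule is the closer of the two.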